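`[N-:6]=[N+:9]=[O:7].CC(=O)[C:1](C)=[CH2:4]>>CC(=O)[C@@:1]1(C)[N:6]=[N:9][O:7][CH2:4]1`

`[N-:6]=[N+:9]=[O:7].C[Si](C)(C)[C:1](C)=[CH2:4]>>C[Si](C)(C)[C@@:1]1(C)[N:6]=[N:9][O:7][CH2:4]1`

Each of the two reactions drawn here, read from left to right, is a 1,3-dipolar cycloaddition of nitrous oxide to an alkene.

The single change between the two structures is the group on C1: the acetyl member carries an acetyl group there, joined through its carbonyl carbon, and the trimethylsilyl member carries a trimethylsilyl group, joined through silicon. Nitrous oxide is the same partner in both reactions, a chain of three atoms, N6, N9 and O7, drawn with a negative formal charge on N6 and a positive formal charge on N9. The alkene of each member has a methylene end, C4, doubly bonded to C1, and C1 also bears a methyl group. Two bonds form in both members: O7-C4 and N6-C1. No bond breaks as drawn; C4-C1 drops to a single bond, and O7-N9 drops to a single bond. The varied group stands directly on C1, an atom that gains a bond, and its own bond to C1 is unchanged in the drawing. Each product is a ring of five atoms, C1, C4, O7, N9 and N6, drawn with a double bond between N6 and N9. In that ring C4 is a methylene carbon bonded to O7, and C1 bears N6, C4, the methyl group and the varied group.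

Either member's barrier starts from the separated molecules; every barrier below is computed at B3LYP-D3(BJ)/def2-SVP in the gas phase; which barrier is the lower is said only for gaps over 1.0 kcal/mol; the geometries come from B3LYP-D3(BJ)/def2-SVP for both kinds of energy, the harmonic frequencies from the same level; 298.15 K and 1 atm, ideal gas, are the conditions of the free energies; from two separated molecules a barrier in free energy also counts the free motion that is lost when the two move as one at the saddle point, which the electronic energy leaves out.

In electronic energy, the acetyl member has a barrier of 24.1 kcal/mol and the trimethylsilyl member one of 21.6 kcal/mol; the trimethylsilyl member's is the lower by 2.5 kcal/mol.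

In free energy the calculation gives 36.2 kcal/mol for the acetyl member and 33.7 kcal/mol for the trimethylsilyl member; the trimethylsilyl member's is the lower by 2.5 kcal/mol.

The acetyl member's barrier moves by +12.1 kcal/mol from electronic energy to free energy, the trimethylsilyl member's by +12.1 kcal/mol; the gap, the trimethylsilyl member's barrier less the acetyl member's, stays at -2.5 kcal/mol: unchanged to the tenth.

With 214 pairs of 201 reactions of this class counted, a gap moves by 0.3 kcal/mol in the median where a barrier moves by 12.1 kcal/mol (sizes alone), and by 0.7 kcal/mol or less in eight pairs of ten; 120 of the pairs have a gap that is called in electronic energy: in free energy the order is kept in 103 of these, turned round in none and too close to call in 17; this pair is one of those counted.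

Where a further pair of the class comes in, the gap in electronic energy stands for the gap in free energy, give or take 0.7 kcal/mol in eight cases of ten; against a gap's 0.3 kcal/mol, a barrier's own median move is 12.1 kcal/mol: twice as much or more; what is counted is what the change of the kind of energy does to a pair's gap, not the error of the harmonic treatment.

This pair's gap moves by 0.0 kcal/mol, within the allowance of 0.7 kcal/mol; the order of the two holds, with the trimethylsilyl member the lower in electronic energy as in free energy.

How often such an estimate holds was counted on some computed cases of the class; for further cases it may hold less often.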